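Let us begin with what the forecaster could see, and what it could not. It had the two drawn structures, the list of bonds that change, the level and the medium. It had no number of the calculation. You have the same drawing in front of you: `[H]/N=C(C)\[CH:7]=[CH:1]/[O:2][C:6](=O)O>>[H]/N=C(/C)[CH:7]([C:6](=O)O)[CH:1]=[O:2]`.

What can you read off it? In the reactant, O2 sits between C1 and the carboxyl carbon C6, and C1 is joined to C7 by a double bond. In the product, C6 is bonded to C7, and C1 and O2 make up an aldehyde group. So C6-C7 forms and C6-O2 breaks. C1-O2 rises to a double bond, and C1-C7 drops to a single bond. The four reacting atoms C6, O2, C1 and C7 make a ring of four at the saddle point.

How did the forecaster reason from there? The forecaster pictured a shift of the carboxyl group from oxygen to carbon through a tight four-centred arrangement. It reasoned that the oxygen lone pair should make C7 the nucleophilic site, and that C6 should be its electrophilic partner. The forecaster thought the imine and the hydroxyl group on C6 would help somewhat, but it expected the cost of the tight ring to remain. From this the forecaster concluded what height the barrier should have. The forecaster argued that breaking and making would take place within one small cycle, and that the net energy change should be moderate. It therefore expected a bonding progress roughly balanced between the two sides. The forecaster assumed that both bonds to C6 would be stretched to lengths close to each other.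

Now to the calculation, geometry first. At the saddle point the calculation gives 2.12 Å for C6-C7 and 1.69 Å for C6-O2 at the transition state. How far has each bond changed there? One note on terms: the charges are IAO charges and the bond orders are of Wiberg's kind, in the IAO basis, at B3LYP-D3(BJ)/def2-SVP on the data set's geometries. The calculation gives C6-C7 with a bond order of 0.35 at the transition state and C6-O2 with a bond order of 0.53. On the share of each change: C6-C7 stands at 37% of its change in bond order, and C6-O2 stands at 49% of its change in bond order. On the pair as a whole: the two forming and breaking bonds have made 43% of their change in bond order on average. The other two ring bonds appear as C1-O2 with a bond order of 1.47 and C1-C7 with a bond order of 1.28. The charges come out as 0.60 e on C6 and -0.36 e on C7.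

How high is the saddle point? A word on conventions comes before any energy: the level is B3LYP-D3/TZVP in the gas phase and the energies are given in electronic energy, unless something else is named; a barrier is counted from the reactant as the data set optimised it on its own. Bond orders and charges are ours, at B3LYP-D3(BJ)/def2-SVP on the geometries of the RGD1 data set; the energies are that set's own, at B3LYP-D3/TZVP; the set assigned the saddle point to this reaction with a trained classifier, and it reports no path followed from it at a DFT level. The calculation gives a barrier of 61.0 kcal/mol in electronic energy at B3LYP-D3/TZVP in the gas phase (above the reactant as the data set optimised it on its own). Between the two sides it gives a -3.8 kcal/mol reaction energy in electronic energy at B3LYP-D3/TZVP in the gas phase (between the molecules of the two sides, each as the data set optimised it on its own). For the way back it gives a reverse barrier of 64.8 kcal/mol in electronic energy at B3LYP-D3/TZVP in the gas phase (above the product as the data set optimised it on its own).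

Now you can go through the items one at a time. On the barrier: the blind forecast of 38.0 kcal/mol for the barrier in electronic energy at B3LYP-D3/TZVP in the gas phase (above the reactant as the data set optimised it on its own) lies 23.0 kcal/mol under the calculated value. On the forming bond: the blind forecast of 2.05 Å for C6-C7 at the transition state is 0.07 Å shorter than the calculated value and counts as a hit. On the breaking bond: the forecast of 1.95 Å for C6-O2 is 0.26 Å longer than the calculated value. On the position of the saddle point: the blind forecast that the transition state would be central holds: this is a central transition state.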